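As drawn in `C=[C:5]([O:8][C:6](N)=O)[O:2]N>>N[O:2][C:6](N)=O.C=[C:5]=[O:8]`, the reactant has a terminal methylene group doubly bonded to C5, and C5 also carries two oxygens: O2 of an aminooxy group and O8 of a carbamate. The steps of one class all share one pattern of changing bonds between the same elements; in this step a carbon-oxygen bond forms, two carbon-oxygen bonds break and a carbon-oxygen single bond becomes a double bond; the members are steps that start from one molecule, taken from two public data sets and computed anew. The sorting looks at the changing bonds and at which of them share an atom, at nothing beyond in the molecule; the members hold up to 10 non-hydrogen atoms. C5 carries no hydrogen. At C6, the carbonyl carbon of the carbamate, an amino group and a carbonyl oxygen stand beside O8. Of the two oxygens, O8 alone is bonded to both C5 and C6 in the reactant; O2 is bonded to C5 and to the nitrogen of its amino group, and it has no bond to C6. One molecule enters the step and two leave it. C5-O2 breaks and C6-O8 breaks; C6-O2 forms and C5-O8 rises to a double bond. C5, O2, C6 and O8 make up the ring of four atoms at the saddle point. The first product, `N[O:2][C:6](N)=O`, is a carbamate in which C6 now bears O2 in place of O8, with the aminooxy group attached to the carbonyl carbon through that oxygen. The second, `C=[C:5]=[O:8]`, is a ketene in which C5 bears two double bonds, one of them to O8. The two barriers are taken from the minimum at the reactant end of the path; one level serves throughout, B3LYP-D3(BJ)/def2-SVP, for geometries and harmonic frequencies too; free energies are for an ideal gas at 1 atm, 298.15 K; in this class one molecule passes through the saddle point. A free energy of activation holds more than the electronic barrier: the changes in zero-point energy and thermal enthalpy, and the entropy change times minus the temperature. -0.3 kcal/mol: that is the correction of this step, whose barrier is 42.6 kcal/mol in electronic energy and 42.3 kcal/mol in free energy. -2.1 kcal/mol is the median correction over 110 of the class's steps, and -3.4 kcal/mol to -0.9 kcal/mol holds four in five of them; the step told here lies over that range. A margin of 1.3 kcal/mol around the electronic barrier less 2.1 kcal/mol took in at least four in five of these steps: keep it for a further step. Here: 40.5 kcal/mol with the median correction, 42.3 kcal/mol by the calculation: 1.8 kcal/mol apart, outside the margin.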